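When the hydrogen crosses from a methyl group to the nitrile carbon of this ylide, which carbon holds it closer at the top of the climb? The step as drawn is `CC(C)[C:3]#[N+:5][CH-:2]/[CH:6]=[C:9](/C)[CH3:7]>>CC(C)/[CH:3]=[N:5]/[CH:2]=[CH:6]\[C:9](C)=[CH2:7]`. The step drawn here, read from left to right, is a [1,6] shift of hydrogen from a methyl group, cis to the dipole on the far carbon of the vinyl group, to the nitrile carbon of a C-vinyl nitrile ylide, giving a 2-azatriene.

On the left side, C3 carries an isopropyl group, N5 links it to C2, and C2 leads through C6 to C9, which bears two methyl groups. One of those methyl carbons is C7, and H7 sits on it. One bond forms, H7-C3, and one breaks, H7-C7. The drawn double bond moves as well: C9-C6 drops to a single bond, while C7-C9 and C6-C2 each rise to a double bond, and C3-N5 drops from a triple to a double bond. On the right side, the former H7 stands on C3, beside the isopropyl group. Three things are open: how long are the two bonds to H7 at the saddle point, how far has each one come, and what does the move cost?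

H7-C7 at the transition state, 1.31 Å, is shorter than H7-C3, 1.42 Å. For scale, the optimised ends of the path have an H7-C7 distance of 1.11 Å at the reactant end of the path and an H7-C3 distance of 1.11 Å at the product end of the path.

How far has each bond come? Charges are IAO charges and bond orders are Wiberg bond orders in the IAO basis, at B3LYP-D3(BJ)/def2-SVP. H7-C3 has made 43% of its change in bond order at the transition state, and H7-C7 has made 44% of its change in bond order. At the transition state, H7-C7 and H7-C3 are about equally far along. The saddle point has an H7-C3 bond order of 0.40 at the transition state and an H7-C7 bond order of 0.53. Along the carbon chain it has a C7-C9 bond order of 1.25, a C6-C2 bond order of 1.31 and a C9-C6 bond order of 1.51.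

Does H7 carry a different charge at the top? The calculation has H7 with a charge of 0.13 e at the reactant end of the path and H7 with a charge of 0.12 e at the transition state.

Where does the saddle point lie between reactant and product? This is a central transition state, and the path has a single stage.

How high is the climb? Unless something else is named, barriers are counted from the minimum at the reactant end of the path and given in free energy (low modes after Grimme, 1 M), in the gas phase, at ωB97M-V/def2-TZVP//B3LYP-D3(BJ)/def2-SVP. Over this path the hydrogen faces a barrier that comes to 12.5 kcal/mol above the minimum at the reactant end of the path, in free energy (low modes after Grimme, 1 M) at ωB97M-V/def2-TZVP//B3LYP-D3(BJ)/def2-SVP in the gas phase.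

Where does the step end? The product comes out with a reaction energy of -22.7 kcal/mol between the minima at the two ends of the path, in free energy (low modes after Grimme, 1 M) at ωB97M-V/def2-TZVP//B3LYP-D3(BJ)/def2-SVP in the gas phase.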